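How far does the barrier of the step below differ from level to level, on one saddle point?

In `C[C:5]([CH:8]=[CH2:4])=[CH2:9].CC(=O)OC[CH:6]=[O:2]>>CC(=O)OC[C@H:6]1[CH2:4][CH:8]=[C:5](C)[CH2:9][O:2]1`, a methyl group sits on C5, next to the methylene end C9, while C8 carries a hydrogen, next to the methylene end C4. The aldehyde carbon C6 bears the acetoxymethyl group, and the aldehyde oxygen is O2. The ester group is drawn alike on both sides.

C4 meets C6 and C9 meets O2, so C4-C6 and C9-O2 form as new bonds. C8-C5 rises to a double bond. C4-C8 drops to a single bond, C5-C9 drops to a single bond, and C6-O2 drops to a single bond. A six-membered ring closes in the product, with O2 as its one oxygen, the methyl group still on C5 and the acetoxymethyl group still on C6. As drawn, from left to right, this step is a hetero-Diels-Alder reaction of a diene with a heterodienophile.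

The saddle point and the minima on both sides were optimised at B3LYP-D3(BJ)/def2-SVP. At that saddle point the reacting atoms form a ring of six atoms, exo with acetoxymethyl as the reference group. Every other level is a single point on those geometries. What does PBE0-D3(BJ)/def2-SVP do to the barrier, and what does PBE0-D3(BJ)/def2-TZVP do? How high is the barrier at each level?

What follows is electronic energy at B3LYP-D3(BJ)/def2-SVP in the gas phase, with each barrier counted from the separated molecules, wherever nothing else is named. The new functional comes in on the basis set of the geometry. With B3LYP-D3(BJ)/def2-SVP as the reference, PBE0-D3(BJ)/def2-SVP//B3LYP-D3(BJ)/def2-SVP gives a barrier, counted from the separated molecules, that is 1.6 kcal/mol lower, in electronic energy in the gas phase. Next the basis set is changed as well, still with that functional. With B3LYP-D3(BJ)/def2-SVP as the reference, PBE0-D3(BJ)/def2-TZVP//B3LYP-D3(BJ)/def2-SVP gives a barrier, counted from the separated molecules, that is 2.5 kcal/mol higher, in electronic energy in the gas phase. As for the height of the saddle point itself, the barrier in electronic energy above the separated molecules in the gas phase, always with the saddle point and the minima on both sides as optimised at B3LYP-D3(BJ)/def2-SVP, comes to 19.3 kcal/mol at B3LYP-D3(BJ)/def2-SVP, 17.7 kcal/mol at PBE0-D3(BJ)/def2-SVP and 21.8 kcal/mol at PBE0-D3(BJ)/def2-TZVP.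

What remains is the energy of the whole step, from the two molecules on the left to the product. The calculation gives a reaction energy of -29.9 kcal/mol at B3LYP-D3(BJ)/def2-SVP in the gas phase, in electronic energy, between the separate, relaxed molecules of the two sides. Next stands a reaction energy of -38.4 kcal/mol at PBE0-D3(BJ)/def2-SVP//B3LYP-D3(BJ)/def2-SVP in the gas phase, in electronic energy, between the separate, relaxed molecules of the two sides. Last stands a reaction energy of -32.1 kcal/mol at PBE0-D3(BJ)/def2-TZVP//B3LYP-D3(BJ)/def2-SVP in the gas phase, in electronic energy, between the separate, relaxed molecules of the two sides.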